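Reading `[CH2:3]=[CH:5][CH:7]=[O:8].C1CO[CH:9]=[CH:2]C1>>C1CO[C@H:9]2[CH2:3][CH:5]=[CH:7][O:8][C@H:2]2C1` from the left, the groups on and next to the reacting atoms are plain to see. As drawn, from left to right, this step is a hetero-Diels-Alder reaction of a heterodiene with an alkene. The heterodiene `[CH2:3]=[CH:5][CH:7]=[O:8]` is acrolein: the aldehyde carbon C7 carries O8 and is joined to a vinyl group made up of C5 and C3. C3 is a methylene end with two hydrogens and no substituent. C5 and C7 each hold one hydrogen. The four-atom chain of the heterodiene runs C3, C5, C7, O8, with a carbon at one end and the aldehyde oxygen at the other. The alkene `C1CO[CH:9]=[CH:2]C1` is a six-membered ring with one oxygen and three methylene groups, and its one double bond is C9-C2. C9 carries the ring oxygen directly. C2 carries a ring methylene. Each of these two alkene carbons holds one hydrogen.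

Two bonds form. C3-C9 forms between the methylene end of the heterodiene and the alkene carbon that carries the ring oxygen. O8-C2 forms between the aldehyde oxygen and the alkene carbon that carries the ring methylene. C3-C5 drops to a single bond, C5-C7 rises to a double bond, C7-O8 drops to a single bond, and C9-C2 drops to a single bond. At the saddle point the reacting atoms form a ring of six atoms, and the transition state is endo. In `C1CO[C@H:9]2[CH2:3][CH:5]=[CH:7][O:8][C@H:2]2C1` the new ring holds O8 and the C5-C7 double bond, and it shares C9-C2 with the old ring. C9 now bears the ring oxygen, C3 and one hydrogen. C2 now bears O8, a ring methylene and one hydrogen. Both are drawn as stereocentres.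

Barriers from the separated molecules, in electronic energy, in the gas phase, on geometries optimised at B3LYP-D3(BJ)/def2-SVP. 23.0 kcal/mol at B3LYP-D3(BJ)/def2-SVP, 27.4 kcal/mol at B3LYP-D3(BJ)/def2-TZVP: this step's barrier moves by +4.4 kcal/mol between the two. For that change the class's median is +3.8 kcal/mol over 153 steps computed alike; eight of ten lie between +3.0 kcal/mol and +4.5 kcal/mol; this step lies inside that span. The barrier at B3LYP-D3(BJ)/def2-SVP with the class's median added came within 0.8 kcal/mol of the barrier at B3LYP-D3(BJ)/def2-TZVP in eight of ten or more of these steps: allow for as much on a next step of the class. On this step itself 23.0 kcal/mol with the median added gives 26.8 kcal/mol, 0.6 kcal/mol from the 27.4 kcal/mol at B3LYP-D3(BJ)/def2-TZVP: within that allowance; without the median added the miss is 4.4 kcal/mol; this step is one of the 153 steps counted.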